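`C1CC([n:7]2[n:5][n:2][cH:4][n:3]2)C1`

A cyclobutyl group sits on N7, and a hydrogen sits on C4. The reactant holds a five-membered ring of four nitrogens and one carbon. N3 lies between N7 and C4 on one side of that ring, and the pair N5 and N2 links them on the other. The reaction as drawn is `C1CC([n:7]2[n:5][n:2][cH:4][n:3]2)C1>>C1CC([N-:7][N+:3]#[CH:4])C1.[N:2]#[N:5]`. The step drawn here, read from left to right, is a loss of dinitrogen from a 2-substituted tetrazole to a nitrile imine. Two bonds break, C4-N2 and N7-N5, and N2 and N5 leave as dinitrogen. The remaining chain runs from C4 through N3 to N7; it is drawn with a triple bond C4-N3, a positive formal charge on N3 and a negative one on N7.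

The saddle point of this step and the minima on both sides were optimised at B3LYP-D3(BJ)/def2-SVP, and each other level is a single point on those geometries. How high is the barrier, and how far does the number differ from level to level? The setting, unless another is named: electronic energy, B3LYP-D3(BJ)/def2-SVP, the gas phase, with a barrier measured from the reactant at its lowest located minimum.

The dispersion term of the geometry's own level comes up for inspection at the outset. At B3LYP-D3(BJ)/def2-SVP, in electronic energy, the D3(BJ) dispersion term moves the barrier, counted from the reactant at its lowest located minimum, by 0.0 kcal/mol: the two values count as about the same. Two of the other levels share one functional and differ in basis set. From B3LYP-D3(BJ)/def2-SVP to M06-2X/6-31G(d)//B3LYP-D3(BJ)/def2-SVP the barrier, counted from the reactant at its lowest located minimum, rises by 9.0 kcal/mol; both barriers are in electronic energy in the gas phase. For the second of this pair, from B3LYP-D3(BJ)/def2-SVP to M06-2X/6-311+G(d,p)//B3LYP-D3(BJ)/def2-SVP the barrier, counted from the reactant at its lowest located minimum, rises by 6.2 kcal/mol; both barriers are in electronic energy in the gas phase. One level with a different functional and basis set remains. From B3LYP-D3(BJ)/def2-SVP to ωB97M-V/def2-TZVP//B3LYP-D3(BJ)/def2-SVP the barrier, counted from the reactant at its lowest located minimum, rises by 7.0 kcal/mol; both barriers are in electronic energy in the gas phase.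

What are the barriers themselves? The step carries a barrier of 46.0 kcal/mol above the reactant at its lowest located minimum, in electronic energy at B3LYP-D3(BJ)/def2-SVP in the gas phase. Leaving out the dispersion term gives a barrier of 46.0 kcal/mol above the reactant at its lowest located minimum, in electronic energy at B3LYP/def2-SVP//B3LYP-D3(BJ)/def2-SVP in the gas phase. The next single point yields a barrier of 55.0 kcal/mol above the reactant at its lowest located minimum, in electronic energy at M06-2X/6-31G(d)//B3LYP-D3(BJ)/def2-SVP in the gas phase. Its partner in the pair yields a barrier of 52.2 kcal/mol above the reactant at its lowest located minimum, in electronic energy at M06-2X/6-311+G(d,p)//B3LYP-D3(BJ)/def2-SVP in the gas phase. The remaining single point comes to a barrier of 53.0 kcal/mol above the reactant at its lowest located minimum, in electronic energy at ωB97M-V/def2-TZVP//B3LYP-D3(BJ)/def2-SVP in the gas phase.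

Now the two ends of the step, the reactant on one side and the two product molecules on the other. The calculation arrives at a reaction energy of 27.2 kcal/mol between the separate, relaxed molecules of the two sides, in electronic energy at B3LYP-D3(BJ)/def2-SVP in the gas phase. Leaving out the dispersion term gives a reaction energy of 24.4 kcal/mol between the separate, relaxed molecules of the two sides, in electronic energy at B3LYP/def2-SVP//B3LYP-D3(BJ)/def2-SVP in the gas phase. The pair with the shared functional comes to a reaction energy of 31.5 kcal/mol between the separate, relaxed molecules of the two sides, in electronic energy at M06-2X/6-31G(d)//B3LYP-D3(BJ)/def2-SVP in the gas phase, and to a reaction energy of 25.8 kcal/mol between the separate, relaxed molecules of the two sides, in electronic energy at M06-2X/6-311+G(d,p)//B3LYP-D3(BJ)/def2-SVP in the gas phase. The remaining single point yields a reaction energy of 27.1 kcal/mol between the separate, relaxed molecules of the two sides, in electronic energy at ωB97M-V/def2-TZVP//B3LYP-D3(BJ)/def2-SVP in the gas phase.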